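`c1c2o[c:3]([c:7]([c:4]([CH3:10])c2ccc1O)-[c:9]1[c:2]([cH:1]c2c(c(cc(=O)o2)C)[cH:11]1)[OH:12])=[O:5]`

The groups on either side of C9-C7 come first, and the whole molecule is drawn here: `c1c2o[c:3]([c:7]([c:4]([CH3:10])c2ccc1O)-[c:9]1[c:2]([cH:1]c2c(c(cc(=O)o2)C)[cH:11]1)[OH:12])=[O:5]`. Next to the axis, C2 bears a hydroxy group, C11 bears a hydrogen, C4 bears a methyl group and C3 bears a carbonyl oxygen. C9 belongs to the benzene ring of a fused system that also carries a six-membered lactone ring with a methyl group on it. C7 belongs to the lactone ring of a second fused system, whose benzene ring carries a hydroxy group. The single bond C9-C7 joins these two systems, and every other bond stays in place. Both geometries and energies were taken from OrbMol v2, which is a neural network potential. Each ring system is a rigid unit, and the only large movement available is about the link between them. The motion is the passage of two linked aromatic rings through one plane. The drawing leaves several questions open. Which atoms face each other when the ring systems pass through the plane? How far does the twist travel? How near do the atoms on the facing sides come? Does the hydroxy group on C2 stay still? What does the passage cost, and do the two ends differ in energy? A second flat form, C2 beside C4, was left out. At the transition state C2 faces C3 and C11 faces C4. The twist about C9-C7 passes from about 55° through 9° at the saddle point to about 55°. The dihedral angle C2-C9-C7-C4 is 170° at the saddle. H12 is the hydroxy hydrogen on O12, and O5 is the carbonyl oxygen on C3. Where C2 passes C3, H12···O5 closes to 1.57 Å at the saddle. H11 sits on C11, and H10 belongs to the methyl group on C4. At the transition state, where C11 meets C4, H11···H10 is down to 1.85 Å. At the saddle point the angle C9-C7-C3 comes to 120°; it is 117° in the first minimum and 118° in the second minimum. The group joined through C2-O12 turns as well. The potential mimics ωB97M-V with def2-TZVPD. The energies of the three points complete the answer. The zero is the starting minimum, in gas-phase electronic energy. The path between the two minima crosses a saddle point 18.0 kcal/mol above the start. The barrier rests on one starting conformer. End minus start comes to 0.1 kcal/mol, and the two count as level.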